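The two reactants are `[CH2:6]=[N+:1]=[N-:9]` and `CC(=O)O[CH:2]=[C:4](C)C`. In the first, the methylene carbon C6 is joined to the central nitrogen N1, which carries the formal positive charge, and N1 is joined to the terminal nitrogen N9, which carries the formal negative charge. In the second, the double bond C2-C4 has unlike ends. C2 bears one hydrogen and the oxygen of the acetate group. C4 bears two methyl groups.

The product `CC(=O)O[C@H:2]1[CH2:6][N:1]=[N:9][C:4]1(C)C` is a ring of five atoms that contains C2, C6, N1, N9 and C4. Reading reactants against product gives the bookkeeping. C6-C2 forms between the methylene carbon and the oxygen-bearing carbon. N9-C4 forms between the terminal nitrogen and the dimethyl-substituted carbon. C6-N1 drops to a single bond, and C2-C4 drops to a single bond as well. The formal charges on N1 and N9 are gone in the product, and N1 and N9 are drawn with a double bond in the ring. At the transition state the reacting atoms form a ring of five atoms.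

Several things remain open. Does the ring close in one passage or through an intermediate? Where on the path does the transition state lie? How high is the barrier? How do the two new bonds stand at chosen points of the path?

Two conventions come before any number. Throughout, by bond order is meant the Wiberg bond order in the IAO basis, by charge the IAO charge. Also, energies are given in electronic energy at B3LYP-D3(BJ)/def2-SVP in the gas phase, unless something else is named, and a barrier is counted from the complex of the two partners.

On the shape of the path, the path has a single stage. The place to look near the reactant end is the pair of contacts between the ends of the three-atom unit and the two alkene carbons: at 2% of the stretch of the path in which the bonds change the electronic energy at B3LYP-D3(BJ)/def2-SVP in the gas phase is 12.0 kcal/mol above the complex of the two partners, with C6-C2 at 2.62 Å (bond order 0.06), N9-C4 at 2.60 Å (0.05).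

The next matter is the position of the energy maximum. According to the calculation, the transition state lies at 36% of the stretch of the path in which the bonds change, and judged by how far the bond changes have come, the transition state is early. The climb to that point comes out as a barrier of 21.6 kcal/mol in electronic energy above the complex of the two partners at B3LYP-D3(BJ)/def2-SVP in the gas phase. A single-point energy on the same geometry yields a barrier of 23.1 kcal/mol in electronic energy above the complex of the two partners at ωB97M-V/def2-TZVP//B3LYP-D3(BJ)/def2-SVP in the gas phase.

Beyond the maximum the question turns to how each new bond proceeds toward its value in the ring. For the carbon-carbon bond, C6-C2 reaches half of its change at 45% of the stretch of the path in which the bonds change. For the nitrogen-carbon bond, N9-C4 reaches half of its change at 51% of that stretch.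

The point to inspect next lies on the product side of the maximum, and the same two contacts are what to look at there: at 51% of the stretch of the path in which the bonds change the electronic energy at B3LYP-D3(BJ)/def2-SVP in the gas phase is 18.0 kcal/mol above the complex of the two partners, with C6-C2 at 2.05 Å (bond order 0.58), N9-C4 at 2.16 Å (0.46).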